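Here is the reaction for today: `N[C@@H:8]([OH:3])[CH2:5][OH:7]>>N[C@H:8]([OH:7])[CH2:5][OH:3]`. The forecaster reasoned that the two hydroxyl groups on C5 and C8 would change places in one concerted motion. Can you check that on the drawing? Read the labels with me. In the reactant, C8 carries the amino group, a hydrogen and O3, and it is joined to C5, which carries O7. In the product, O7 stands on C8 and O3 stands on C5. You can name the changes one by one: C8-O3 breaks, C5-O7 breaks, C8-O7 forms and C5-O3 forms. Two bonds break and two form, and at the transition state the reacting atoms C5, C8, O3 and O7 form a ring of four atoms.

What should that cost? The forecaster reasoned that each oxygen would have to bridge two carbons at once. It expected those bridges to be highly bent, electron-deficient partial bonds. It argued that no lone pair or pi system would be available to relay the electron density, but it was mistaken about lone pairs, which both oxygens and the amino nitrogen carry. The forecaster judged such an exchange very costly and settled on a single figure for the barrier.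

What should the geometry look like? The forecaster reasoned that the two ends of the path would be degenerate in energy. It concluded that the transition state should sit at the midpoint of the path, central between reactant and product. It expected the forming C5-O3 and the breaking C8-O3 to be stretched beyond a normal single bond and essentially equal in length.

Now take the calculation. How high is the climb? The level is ωB97M-V/def2-TZVP//B3LYP-D3(BJ)/def2-SVP in the gas phase and the energies are given in electronic energy, unless something else is named; a barrier is counted from the minimum at the reactant end of the path. The calculation gives an 82.2 kcal/mol barrier in electronic energy above the minimum at the reactant end of the path at ωB97M-V/def2-TZVP//B3LYP-D3(BJ)/def2-SVP in the gas phase. The blind forecast of 62.0 kcal/mol for the barrier in electronic energy above the minimum at the reactant end of the path at ωB97M-V/def2-TZVP//B3LYP-D3(BJ)/def2-SVP in the gas phase came out 20.2 kcal/mol too low.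

Next, the distances. Start with the reactant end of the path, which has a C8-O3 distance of 1.42 Å at the reactant end of the path and a C5-O7 distance of 1.40 Å. The product end of the path has a C8-O7 distance of 1.42 Å at the product end of the path and a C5-O3 distance of 1.40 Å. What lies between them? The optimised structure has a C5-O3 distance of 1.88 Å at the transition state. The forecast of 1.98 Å for C5-O3 came out 0.10 Å too long, which counts as a hit. For the other bond to O3, the same structure has a C8-O3 distance of 2.12 Å. The forecast of 1.98 Å for C8-O3 came out 0.14 Å too short, which counts as a hit. Set the two side by side: C5-O3 at the transition state, 1.88 Å, is shorter than C8-O3, 2.12 Å. The bonds to O7 come out with a C8-O7 distance of 2.12 Å at the transition state and a C5-O7 distance of 1.88 Å.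

How far has each bond travelled at that geometry? The charges are IAO charges and the bond orders are of Wiberg's kind, in the IAO basis, at B3LYP-D3(BJ)/def2-SVP. Around C5 you find a C5-O3 bond order of 0.44 at the transition state and a C5-O7 bond order of 0.44. Around C8 you find a C8-O7 bond order of 0.23 and a C8-O3 bond order of 0.23.

And the charges? Take each atom at both places. O3 shows a charge of -0.55 e on O3 at the reactant end of the path and a charge of -0.72 e on O3 at the transition state. O7 shows a charge of -0.54 e on O7 at the reactant end of the path and a charge of -0.72 e on O7 at the transition state. The carbon C8 shows a charge of 0.19 e on C8 at the reactant end of the path and a charge of 0.19 e on C8 at the transition state, and C5 shows a charge of -0.04 e on C5 at the reactant end of the path and a charge of -0.03 e on C5 at the transition state.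

Now turn the bond orders into progress. C8-O3 stands at 79% of its change in bond order, and C8-O7 stands at 21% of its change in bond order. C5-O7 stands at 58% of its change in bond order, and C5-O3 stands at 42% of its change in bond order. Which of the two bonds at C8 moves first? Along the path C8-O3 changes before C8-O7. And at C5? At the transition state, C5-O7 is further along than C5-O3. Where does the saddle point stand as a whole? The calculation assigns a synchronicity of 0.76 at the transition state. The four forming and breaking bonds have made 50% of their change in bond order on average at the transition state. The blind forecast that the transition state would be central holds: the transition state is central.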